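How far along its path does the saddle point lie when this bicyclic compound gives off dinitrogen, and how does the step stand among others of its kind?

Let us begin at the reactant end of the path, where every bond is still as drawn: `C[C@@:7]12C[C@@H](C3CCC3)[C@@H:6]([N:2]=[N:1]1)[N:9]=[N:8]2`. Read from left to right, the whole step is `C[C@@:7]12C[C@@H](C3CCC3)[C@@H:6]([N:2]=[N:1]1)[N:9]=[N:8]2>>C[C:7]1=[N:1][N:2]=[CH:6][C@H](C2CCC2)C1.[N:9]#[N:8]`. The step drawn here, read from left to right, is a retro-Diels-Alder loss of dinitrogen from the bicyclic adduct of an azine and an alkene.

Take the reactant atom by atom. C7 and C6 are the two bridgeheads, and three bridges of two atoms each run between them. In one bridge, N1 and N2 are joined by a double bond, with N1 bonded to C7 and N2 bonded to C6. In another, N8 and N9 are joined by a double bond, with N8 bonded to C7 and N9 bonded to C6. The third bridge is made of two carbons. Any two of these bridges, with the bridgeheads, make a six-membered ring, so the drawing holds three such rings among its bicyclic atoms.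

Now look at what sits on the reacting atoms. C7 bears a methyl group and is bonded to the methylene carbon of the carbon bridge, which leaves it with no hydrogen. C6 bears one hydrogen and is bonded to the other carbon of that bridge. That neighbouring carbon carries a cyclobutyl group, and so the cyclobutyl group stands next to C6.

On the right of the arrow stand two molecules. The small one, `[N:9]#[N:8]`, is dinitrogen, made of N8 and N9. The other, `C[C:7]1=[N:1][N:2]=[CH:6][C@H](C2CCC2)C1`, is a six-membered ring of C7, N1, N2, C6 and the two bridge carbons, with its methyl group on C7 and its cyclobutyl group on the bridge carbon next to C6.

Two bonds break in this step: C7-N8 and N9-C6. Between N8 and N9, the drawn double bond becomes the triple bond of dinitrogen. In the ring that remains, C7-N1 rises to a double bond, C6-N2 rises to a double bond, and N2-N1 drops to a single bond. The two breaking bonds therefore end on two different carbons as drawn: C7 with its methyl group, and C6 with its hydrogen.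

Counted from the minimum at the reactant end of the path, the energies are electronic, at B3LYP-D3(BJ)/def2-SVP in the gas phase; how far a bond has come is measured by the share made of its change in Wiberg bond order from end to end of the path. 9.9 kcal/mol up to the saddle point, -34.5 kcal/mol from end to end of the path. The saddle point has C7-N8 at 1.84 Å (bond order 0.53) and N9-C6 at 1.79 Å (bond order 0.58). At the saddle point the two breaking bonds have come 43% of their way on the mean; its class, 376 steps computed alike, has a median of 39%, with eight of ten from 36% to 42%: this step lies at the upper edge of that span, within a point of its end. Of these steps the half with a reaction energy of -35.3 kcal/mol or under has its saddle points at a median of 38%, the other half at 39%: within a point of each other: in this class the two halves do not part; this step is of the less downhill half. Beside two other classes computed alike, from the most downhill on, each with its median reaction energy and the median of how far the bonds have come at its saddle points: this step's class, 376 steps: -35.3 kcal/mol, 39%; a Diels-Alder reaction of a 2-pyrone with an alkyne, 375 steps: -32.2 kcal/mol, 33%; a Nazarov cyclisation, 147 steps: -5.0 kcal/mol, 41%. Within 3 points of the median of this step's class: there lie eight of ten or more of its steps, and so much a next step of the class has to allow for.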